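What could the forecaster see, and what not? It saw the structures, the bonds that change, the level, the medium and the questions put to it. It saw no number from the calculation: no energy, no length, no bond order.

The step as drawn is `C[C:5](=[O:3])/[C:2](C#N)=[C:8](/C)[CH3:6]>>C/[C:5]([OH:3])=[C:2](\C#N)[C:8](C)=[CH2:6]`. The step drawn here, read from left to right, is a [1,5] sigmatropic shift of hydrogen from a methyl group, cis to the carbonyl group, to the oxygen of an enone or enal, giving a dienol.

Read off the drawing, H6 leaves C6 and goes to O3: the H6-C6 bond breaks and the H6-O3 bond forms. Between those two atoms lies a chain: C6-C8 rises to a double bond, C8-C2 drops to a single bond, C2-C5 rises to a double bond and C5-O3 drops to a single bond. The cyano group stands on C2, and methyl groups stand on C5 and C8.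

What has to be known, then? Three things: what the climb costs, where the hydrogen stands at the top, and what the transition state looks like.

The forecaster reasoned that the cost would come from a hydrogen sitting roughly between two centres with its bond to carbon largely broken. It expected the cyano and methyl groups to have little direct electronic effect on the hydrogen in flight. From that it guessed one figure for the barrier. The forecaster expected a central transition state. It guessed a definite length for the breaking H6-C6 bond and another for the forming H6-O3 bond, which it expected to be still long.

Now the calculation. Is there a single motion that carries this hydrogen across? The optimised structure shows a single imaginary frequency of 1714i cm-1. H6-O3 makes up 54% of the stretching of the two forming and breaking bonds in the imaginary mode, and H6-C6 makes up 46% of the stretching of the two forming and breaking bonds in the imaginary mode.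

How long is the breaking bond? On the carbon side the calculation starts from an H6-C6 distance of 1.10 Å at the reactant end of the path. Next comes an H6-C6 distance of 1.38 Å at the transition state; the forecast of 1.38 Å for H6-C6 came out exactly right, which counts as a hit.

What of the bond on the oxygen side? The optimised structure has an H6-O3 distance of 1.26 Å; the forecast of 1.28 Å for H6-O3 came out 0.02 Å too long, which counts as a hit. For scale, the finished bond stands at an H6-O3 distance of 0.98 Å at the product end of the path.

Now the cost. Any energy needs its terms stated: barriers are counted from the minimum at the reactant end of the path; unless something else is named they are given in enthalpy, in the gas phase, at ωB97M-V/def2-TZVP//B3LYP-D3(BJ)/def2-SVP. The climb to this structure is a 25.5 kcal/mol barrier in enthalpy above the minimum at the reactant end of the path at ωB97M-V/def2-TZVP//B3LYP-D3(BJ)/def2-SVP in the gas phase. The blind forecast of 36.0 kcal/mol for the barrier in enthalpy above the minimum at the reactant end of the path at ωB97M-V/def2-TZVP//B3LYP-D3(BJ)/def2-SVP in the gas phase came out 10.5 kcal/mol too high. The path then closes with a reaction energy in enthalpy between the minima at the two ends of the path at ωB97M-V/def2-TZVP//B3LYP-D3(BJ)/def2-SVP in the gas phase that comes to 9.3 kcal/mol.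

That leaves the look of the transition state, and a measure is needed for it: bond orders are Wiberg bond orders in the IAO basis and charges are IAO charges, at B3LYP-D3(BJ)/def2-SVP. What happens to the charge on the atoms that trade the hydrogen? The migrating atom has 0.17 e on H6 at the reactant end of the path, then 0.27 e on H6 at the transition state. Its origin has -0.39 e on C6 at the reactant end of the path, then -0.46 e on C6 at the transition state. Its destination has -0.41 e on O3 at the reactant end of the path, then -0.41 e on O3 at the transition state.

And the bonds? The migrating hydrogen has a bond order of 0.44 for H6-C6 and a bond order of 0.41 for H6-O3. The chain carries a bond order of 1.39 for C6-C8 and a bond order of 1.28 for C2-C5. Its other two links stand at a bond order of 1.28 for C8-C2 and a bond order of 1.46 for C5-O3.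

How far is that, measured against the two ends of the path? H6-C6 has covered 55% of the way to its product bond order, and H6-O3 has covered 50% of the way to its product bond order. The two forming and breaking bonds have made 53% of their change in bond order on average, with a synchronicity of 0.95 at the transition state. Along the path the bonds change in one stage. The blind forecast that the transition state would be central holds: the transition state is central.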